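Which bonds form and which break? The first reaction is `C[N:13]1N[C:1](=O)[CH:4](C)[C:9]1=O>>C[CH:4]=[C:9]=O.C[N:13]1N[C:1]1=O`. Reading across the arrow, N13-C1 forms, C4-C1 breaks and N13-C9 breaks, all in the same step. C4-C9 rises to a double bond.

The starting material is a five-atom ring with two nitrogens side by side. N13 carries a methyl group and is joined to the carbonyl carbon C9. The other ring nitrogen carries a hydrogen and is joined to the carbonyl carbon C1. Between the two carbonyl carbons sits C4, with a methyl group and a hydrogen on it. Hydrogens sit on the two methyl groups, on C4 and on the ring nitrogen next to C1.

Now follow the atoms across the arrow. C4 and C9 leave the ring with the methyl group on C4 and the oxygen on C9, and they end up as methylketene. No ketene group was there at the start. C1 keeps its oxygen and its bond to the neighbouring nitrogen, and it picks up N13 as a partner. The result is a three-atom ring, a diaziridinone, made of C1, N13 and the other nitrogen. N13 still carries its methyl group. Every hydrogen stays on the atom that carried it at the start. At the transition state the reacting atoms N13, C1, C4 and C9 form a ring of four atoms.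

The second reaction is `O=[C:2]1[O:8][C@@H:11]([CH3:7])C[NH:5]1>>[CH4:7].O=[C:2]=[N:5]C[CH:11]=[O:8]`. Here C7-H5 forms, N5-H5 breaks, C2-O8 breaks and C7-C11 breaks, again in the same step. N5-C2 rises to a double bond, and C11-O8 rises to a double bond.

This starting material is a cyclic carbamate, also a five-atom ring. The carbonyl carbon C2 stands between the ring oxygen O8 and the ring nitrogen N5. N5 carries H5. O8 is joined to C11, which bears the methyl carbon C7 and a hydrogen and is the stereocentre of the drawing. A methylene group links C11 back to N5. Hydrogens sit on C7, on C11, on the methylene group and on N5.

Across the arrow, H5 moves from N5 to C7, and C7 leaves as methane. The ring is gone. What remains is an open chain with an isocyanate at one end, built from N5 and C2, and an aldehyde at the other, built from C11 and O8. The methylene group stands between them, untouched. The aldehyde carbon C11 is no stereocentre any more. At the transition state the reacting atoms C7, H5, N5, C2, O8 and C11 form a ring of six atoms.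

Now the two drawings next to each other. Both reactions start from a five-atom ring with a carbonyl carbon bonded to a ring nitrogen, and both take that ring apart. Both also end with a carbon that carries two double bonds, in the ketene and in the isocyanate. The differences are just as plain. The first reaction starts with two carbonyl groups and a nitrogen-nitrogen bond, the second reaction with one carbonyl group and a ring oxygen. The first reaction still has a ring at the end, and the second reaction has an open chain with methane beside it. In the first reaction all hydrogens keep their places, and in the second reaction one of them changes atoms.

Side by side, one or more of the bonds that form or break in the second reaction end at a hydrogen atom, in the first reaction none does; both start from one molecule and end as more than one; the two are paired because their electronic barriers lie within 5.0 kcal/mol, their heavy atoms within three, they share no molecule and are not of one class.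

Each barrier is counted from the minimum at the reactant end of the path; all stand at ωB97M-V/def2-TZVP on geometries from B3LYP-D3(BJ)/def2-SVP in the gas phase. Temperature 298.15 K; zero-point and thermal terms from a frequency calculation at B3LYP-D3(BJ)/def2-SVP.

From electronic energy to free energy, the first reaction's barrier in kcal/mol reads 97.4 (electronic energy), 94.5 (zero-point energy added), 94.5 (enthalpy), 94.6 (free energy, harmonic, 1 atm), 94.5 (free energy, low modes after Grimme, 1 M).

The barrier of the second reaction, kind by kind, in kcal/mol: 99.4 (electronic energy), 93.3 (with zero-point energy), 93.5 (enthalpy), 93.1 (free energy, harmonic, 1 atm), 93.2 (free energy, low modes after Grimme, 1 M).

From 1 atm to 1 M neither free-energy barrier moves: in each reaction one species becomes one saddle point. Apart from the standard state, the last step moves the first reaction's barrier by about -0.2 and the second's by about 0.0 kcal/mol: the low modes' treatment after Grimme.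

The second reaction's barrier is the higher by 2.0 kcal/mol in electronic energy and the lower by 1.3 kcal/mol in free energy (low modes after Grimme, 1 M): the two have changed places. Zero-point energy changes the first reaction's barrier less the second's by +3.2, the step to enthalpy by -0.2, the step to free energy by +0.5 and the last step by -0.2 kcal/mol; a plus raises the first reaction's barrier against the second's. No other step moves the gap as far as zero-point energy does; among pairs of this kind (a hydrogen at the changing bonds in one reaction alone; both from one molecule to more than one) chosen as this one is, computed alike, in which one step leads at all, it is that step in 81 of every 100. With zero-point energy the second reaction's barrier changes by -6.1 and the first reaction's by -2.9 kcal/mol: the lower step is the second reaction's.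

N5-H5 joins the ring nitrogen of the carbamate to its hydrogen, next to the carbonyl carbon C2 in the second reaction as drawn.

As drawn, the first reaction starts with eight bonds to hydrogen, the second with seven. The first reaction has eight modes above 2,500 cm-1 in the reactant and eight at the saddle point; the second has seven and six; in both the first count equals the number of bonds to hydrogen atoms; N5-H5, the one bond to hydrogen that breaks in the second reaction, stands beside one such mode that is missing at its saddle point; the first reaction has no bond to hydrogen that breaks and keeps every such mode. Of the two zero-point steps the modes above 2,500 cm-1 give -0.1 in the first reaction and -5.1 kcal/mol in the second, the lower in the second reaction; all other modes together give -2.8 in the first and -1.0 kcal/mol in the second. The zero-point step is the lower where a hydrogen is among the atoms whose bonds form or break, as in 82 of 100 pairs of this kind; here every pair of the kind is counted, whichever step leads, and only the two zero-point steps are compared. Stretches of bonds to hydrogen make up the modes above 2,500 cm-1; the second reaction's saddle point has one such stretch fewer than the reactant, that of the bond to hydrogen that breaks, and that stretch's zero-point energy comes off the barrier; of the gap of 5.0 kcal/mol that the modes above 2,500 cm-1 put between the two zero-point steps, all other modes together close 1.8 kcal/mol again.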